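How high is the barrier for this step, when one saddle point seems to carry several different numbers?

Take the drawing first: `c1cncc(N2[CH2:6][CH:9]=[CH:4][CH2:3]2)c1>>c1cncc(-n2[cH:6][cH:9][cH:4][cH:3]2)c1.[H][H]`. A pyridyl group sits on the ring nitrogen. That nitrogen is flanked by C3 and C6, and each of these carbons bears a hydrogen that leaves, H3 on C3 and H6 on C6. Next to them stand C9 and C4, the two carbons of the ring double bond. Reading across the arrow, H6-C6 and C3-H3 break, H6-H3 forms, C6-C9 and C4-C3 rise to double bonds, and C9-C4 drops to a single bond.

As drawn, from left to right, this step is a loss of dihydrogen from a five-membered ring (a 1,4-elimination across the ring).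

The forecaster reasoned that two strong carbon-hydrogen bonds must stretch a long way before the new bond between the hydrogens is well formed. A tight transition state would result, with the stabilization of the emerging ring as the only compensation. The forecaster judged that the nitrogen ring should gain less stabilization than a ring forming benzene, and it reasoned that the barrier should sit above that of a hydrocarbon analogue. For the overall energy, the forecaster argued that the new bond between the hydrogens should fail to repay the two broken carbon-hydrogen bonds, and it expected the moderate gain from the product ring to leave the step uphill.

Any height needs a convention behind it: unless something else is named, an energy here is an electronic energy at ωB97M-V/def2-TZVP on geometries from B3LYP-D3(BJ)/def2-SVP in the gas phase and a barrier is counted from the reactant at its lowest located minimum. On that footing the calculation finds a 55.4 kcal/mol barrier at ωB97M-V/def2-TZVP//B3LYP-D3(BJ)/def2-SVP in the gas phase, in electronic energy, above the reactant at its lowest located minimum. The blind forecast of 48.0 kcal/mol for the barrier in electronic energy above the reactant at its lowest located minimum at ωB97M-V/def2-TZVP//B3LYP-D3(BJ)/def2-SVP in the gas phase lies 7.4 kcal/mol under the calculated value.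

Now we can walk through the kinds of energy, one at a time. Zero-point energy comes first, and the same saddle point shows a 50.5 kcal/mol barrier at ωB97M-V/def2-TZVP//B3LYP-D3(BJ)/def2-SVP in the gas phase, in electronic energy with zero-point energy, above the reactant at its lowest located minimum. Going on to enthalpy, we have a 50.0 kcal/mol barrier at ωB97M-V/def2-TZVP//B3LYP-D3(BJ)/def2-SVP in the gas phase, in enthalpy, above the reactant at its lowest located minimum.

The quantity that rate theory uses for activation is the gap between the saddle point and the reactant once thermal motion and disorder are both counted.

In its harmonic form, the step has a 50.9 kcal/mol barrier at ωB97M-V/def2-TZVP//B3LYP-D3(BJ)/def2-SVP in the gas phase, in free energy (harmonic, 1 atm), above the reactant at its lowest located minimum. The low modes then get their own treatment, which brings a 50.8 kcal/mol barrier at ωB97M-V/def2-TZVP//B3LYP-D3(BJ)/def2-SVP in the gas phase, in free energy (low modes after Grimme, 1 atm), above the reactant at its lowest located minimum. The standard state is the remaining setting, and it yields a 50.9 kcal/mol barrier at ωB97M-V/def2-TZVP//B3LYP-D3(BJ)/def2-SVP in the gas phase, in free energy (harmonic, 1 M), above the reactant at its lowest located minimum. Its counterpart with the other treatment of low modes is a 50.8 kcal/mol barrier at ωB97M-V/def2-TZVP//B3LYP-D3(BJ)/def2-SVP in the gas phase, in free energy (low modes after Grimme, 1 M), above the reactant at its lowest located minimum.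

That leaves where the step leads. The path closes with a 9.9 kcal/mol reaction energy at ωB97M-V/def2-TZVP//B3LYP-D3(BJ)/def2-SVP in the gas phase, in electronic energy, between the minima at the two ends of the path. It also carries a 10.1 kcal/mol reaction energy at B3LYP-D3(BJ)/def2-SVP in the gas phase, in electronic energy, between the minima at the two ends of the path. Then comes an 11.4 kcal/mol reaction energy at ωB97M-V/def2-TZVP//B3LYP-D3(BJ)/def2-SVP in the gas phase, in electronic energy, between the separate, relaxed molecules of the two sides. The blind forecast of 4.0 kcal/mol for the reaction energy in electronic energy between the separate, relaxed molecules of the two sides at ωB97M-V/def2-TZVP//B3LYP-D3(BJ)/def2-SVP in the gas phase lies 7.4 kcal/mol under the calculated value.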